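`Clc1ccc([CH:8]=[N+:9]=[N-:1])cc1.FC(F)(F)[C:7]#[C:2]C(F)(F)F`

The ring in which the bonds change here has five atoms, C8, N9 and N1 from one partner and C7 and C2 from the other, and the reaction as drawn is `Clc1ccc([CH:8]=[N+:9]=[N-:1])cc1.FC(F)(F)[C:7]#[C:2]C(F)(F)F>>FC(F)(F)[C:7]1=[C:2](C(F)(F)F)[N:1]=[N:9][C@@H:8]1c1ccc(Cl)cc1`. As drawn, from left to right, this step is a 1,3-dipolar cycloaddition of a diazo compound to an alkyne.

In the diazo partner, C8 carries one hydrogen and the para-chlorophenyl ring, N9 stands in the middle of the three-atom chain with a formal positive charge, and N1 is the terminal atom with a formal negative charge. In the alkyne, C7 and C2 are joined by a triple bond, and each bears a trifluoromethyl group. Two bonds form: C8-C7 joins the diazo carbon to one alkyne carbon, and N1-C2 joins the terminal nitrogen to the other. C8 and N9 stay bonded, as do N9 and N1, so the new ring runs C8, N9, N1, C2, C7 and back to C8. The drawn product is a five-membered ring of three carbons and two nitrogens, with the trifluoromethyl groups on C7 and C2 and the chlorophenyl ring on C8, which keeps its hydrogen. In that ring C8-N9 drops to a single bond, C7-C2 is drawn double, and N1-N9 is drawn double on both sides of the arrow. The product carries no formal charges, and every atom of the two partners stays in it.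

Throughout, bond orders are Wiberg bond orders in the IAO basis. Unless the sentence names something else, read every energy as electronic energy at B3LYP-D3(BJ)/def2-SVP in the gas phase and every barrier as measured from the complex of the two partners. The two pairs of atoms to look at along the path are C8 with C7 and N1 with C2. 4% of the way along the stretch of the path in which the bonds change, the electronic energy at B3LYP-D3(BJ)/def2-SVP in the gas phase lies 6.1 kcal/mol above the complex of the two partners; C8-C7 measures 2.71 Å (bond order 0.06), N1-C2 measures 2.67 Å (0.06).

How high is the saddle point between the complex and the ring? The calculation gives a barrier of 10.3 kcal/mol at B3LYP-D3(BJ)/def2-SVP in the gas phase, in electronic energy, above the complex of the two partners. Beside this value stands a barrier of 10.9 kcal/mol at ωB97M-V/def2-TZVP//B3LYP-D3(BJ)/def2-SVP in the gas phase, in electronic energy, above the complex of the two partners. Where does the transition state lie? 37% of the stretch of the path in which the bonds change lies before the transition state. Is this transition state early or late? Early or late is judged here by the bond orders: on average the two forming bonds have come 23% of their way at the transition state (early under 40%, late over 60%), which makes it early; the place on the way, in per cent of the stretch, is a second measure. Along the path the bonds change in one stage.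

Once more the bonds to read are C8-C7 and N1-C2. 98% of the way along the stretch of the path in which the bonds change, the electronic energy at B3LYP-D3(BJ)/def2-SVP in the gas phase lies 31.2 kcal/mol below the complex of the two partners; C8-C7 measures 1.57 Å (bond order 0.95), N1-C2 measures 1.53 Å (0.99). From the point at 98% of that stretch the energy has 16.0 kcal/mol yet to fall to the minimum at the product end of the path. For the whole step, the calculation finds a reaction energy of -47.2 kcal/mol at B3LYP-D3(BJ)/def2-SVP in the gas phase, in electronic energy, between the minima at the two ends of the path.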